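The left side of `COC(=O)[C@@]1(Br)C[C@@H:2]2[C:9](=O)[O:1][C@H:8]1[CH:5]=[CH:3]2>>O=[C:9]=[O:1].COC(=O)[C@@]1(Br)C[CH:2]=[CH:3][CH:5]=[CH:8]1` carries a lactone bridge, with the carbonyl carbon C9 on C2 and the ring oxygen O1 on C8. The step drawn here, read from left to right, is a retro-Diels-Alder loss of carbon dioxide from the bicyclic adduct of a 2-pyrone and an alkene. Each of these two carbons bears one hydrogen and stands at a bridgehead. C3 and C5, joined by a double bond, form another bridge, with C3 on C2 and C5 on C8. The remaining bridge has two carbons: a methylene group on C2 and, on C8, a carbon that bears a bromine atom and a methyl ester group. C2-C9 and C8-O1 break, which detaches C9 and O1 with the carbonyl oxygen as `O=[C:9]=[O:1]`, and O1-C9 rises to a double bond. In the carbocycle, C2-C3 and C5-C8 each rise to a double bond, and C3-C5 drops to a single bond. The product `COC(=O)[C@]1(Br)[CH:8]=[CH:5][CH:3]=[CH:2]C1` is a six-membered ring of carbon atoms with two double bonds. C2 and C8, stereocentres in the reactant as drawn, are alkene carbons in this ring, and the carbon with the bromine atom is its one stereocentre. Barriers are told in electronic energy, at B3LYP-D3(BJ)/def2-SVP; the zero of every barrier is the reactant at its lowest located minimum; the geometries are those optimised in the gas phase, and a solvent model enters by single-point energies on them. From a conductor-like polarizable continuum model of acetonitrile to the SMD (solvation model based on density) continuum model of acetonitrile this step's barrier goes from 33.0 kcal/mol to 33.3 kcal/mol: the change of model shifts the barrier by +0.3 kcal/mol. Taking the 400 counted steps of the class together, the median of the shifts is +0.3 kcal/mol, and +0.1 kcal/mol to +0.4 kcal/mol is the span of eight in ten; this step is one of the counted; it lies within that span. Should a further step of the class come up, the estimate of the barrier in the SMD model of acetonitrile is the value in the conductor-like model of acetonitrile plus 0.3 kcal/mol; that estimate has a margin of 0.2 kcal/mol, the farthest that the span runs from its median; the margin speaks of the shift alone and leaves open whether either model is right; the margin of this class is larger than half of its median shift (0.2 kcal/mol against 0.3 kcal/mol): in eight of ten counted steps the barrier shifts the same way, by +0.1 kcal/mol at one end and +0.4 kcal/mol at the other. Put to this step, the rule gives 33.0 kcal/mol plus 0.3 kcal/mol, or 33.3 kcal/mol: to the tenth the barrier computed in the SMD model of acetonitrile; without the 0.3 kcal/mol of the rule the gap is 0.3 kcal/mol. On the same geometries the more reliable ωB97M-V/def2-TZVP puts this step's gas-phase barrier 7.3 kcal/mol higher than B3LYP-D3(BJ)/def2-SVP does.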